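In `CO[C:1]1=[CH:5][CH:7]=[CH:6]CC1.O=[N+]([O-])[C:8]#[C:4]C(F)(F)F>>CO[C@@:1]12CC[C@@H:6]([CH:7]=[CH:5]1)[C:8]([N+](=O)[O-])=[C:4]2C(F)(F)F` two bonds have to be made, C1-C4 and C6-C8, and no pair of atoms has to come apart completely: what gets given up is multiple-bond character. As drawn, from left to right, this step is a Diels-Alder reaction with an alkyne as the dienophile.

Two molecules stand on the left. One is a six-membered carbon ring with two double bonds, C1-C5 and C7-C6, linked through the single bond C5-C7. The other two ring positions, between C6 and C1, are methylene groups. C1 carries a methoxy group, and C5, C7 and C6 carry one hydrogen each. The other molecule is a short open chain built around the triple bond C4-C8, with a nitro group on C8 and a trifluoromethyl group on C4. Neither alkyne carbon has a hydrogen.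

One molecule stands on the right, and it holds every atom of both partners. The new bond C1-C4 ties the methoxy-bearing ring carbon to the carbon with the trifluoromethyl group. The new bond C6-C8 ties the other end of the diene to the carbon with the nitro group. C1-C5 drops to a single bond, and so does C7-C6. C5-C7 rises to a double bond. C4-C8 drops to a double bond. A new six-membered ring runs through C1, C5, C7, C6, C8 and C4. The product is bicyclic, with C1 and C6 as bridgeheads linked by three two-carbon bridges: the methylene pair, C5-C7 and C4-C8.

The two levels differ in how the energy is computed, not in the structures: the geometries are those of B3LYP-D3(BJ)/def2-SVP; by reaction energy is meant the difference between the separate, relaxed molecules of the two sides; the energies are electronic, in the gas phase. For this step the calculation gives a reaction energy of -61.8 kcal/mol at M06-2X/def2-TZVP and of -65.9 kcal/mol at ωB97M-V/def2-TZVP; that is a shift of -4.1 kcal/mol. In this class, with 121 steps counted, the median shift is -4.1 kcal/mol, with eight of ten between -5.1 kcal/mol and -3.3 kcal/mol; this step, one of those counted, lies inside that span. For a further step of this class, the reaction energy at ωB97M-V/def2-TZVP is estimated as the one at M06-2X/def2-TZVP less 4.1 kcal/mol, usually to within 1.0 kcal/mol (how far that span reaches from its median); such a margin covers the move from one level to the other and says nothing of the error left at the second. On this step -61.8 kcal/mol less 4.1 kcal/mol gives -65.9 kcal/mol, which is the value computed at ωB97M-V/def2-TZVP to the tenth.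

How often such an estimate holds was counted on some computed cases of the class; for further cases it may hold less often.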